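Student: In `C[N-:4][N+:9]#[C:3]C(F)(F)F.CCC[C:5]#[N:7]>>CCC[c:5]1[n:4](C)[n:9][c:3](C(F)(F)F)[n:7]1`, what happens to the bonds, and how high is the barrier on the way?

Tutor: Two bonds have to be made, C3-N7 and N4-C5. No bond is drawn as breaking outright: N9-N4, C3-N9 and N7-C5 link the same atoms on both sides of the arrow. Let us read the drawing slowly. In the left-hand molecule, N4 carries the methyl group and a formal negative charge. N9, next to it, carries a formal positive charge. C3 is joined to N9 by a triple bond and carries the trifluoromethyl group. In the right-hand molecule, C5 carries the propyl chain and is joined to N7 by a triple bond. The new links run from C3 to N7 and from N4 to C5, so N4, N9, C3, N7 and C5 make up a ring of five atoms on the right. In that ring, C3 stands between N9 and N7, and C5 stands between N7 and N4. The methyl group stays on N4, and the trifluoromethyl group stays on C3.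

The step drawn here, read from left to right, is a 1,3-dipolar cycloaddition of a nitrile imine to a nitrile.

Two conventions come next. Energies are given in electronic energy at B3LYP-D3(BJ)/def2-SVP in the gas phase, unless something else is named, and a barrier is counted from the complex of the two partners. Also, by bond order is meant the Wiberg bond order in the IAO basis, by charge the IAO charge.

Now we can follow the path from the reactant end. Where on that path does the transition state lie? The transition state comes at 23% of the stretch of the path in which the bonds change. At this saddle point, look at C3-N7 and N4-C5: 23% into the stretch of the path in which the bonds change, the electronic energy at B3LYP-D3(BJ)/def2-SVP in the gas phase stands at 10.8 kcal/mol above the complex of the two partners; C3-N7 is 2.02 Å long (bond order 0.31), N4-C5 is 2.48 Å long (0.14).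

How high is the saddle point? The calculation gives a barrier in electronic energy above the complex of the two partners at B3LYP-D3(BJ)/def2-SVP in the gas phase that comes to 10.8 kcal/mol. Beside it stands a barrier in electronic energy above the complex of the two partners at ωB97M-V/def2-TZVP//B3LYP-D3(BJ)/def2-SVP in the gas phase that comes to 12.7 kcal/mol.

How far have the two forming bonds come there, by bond order? The two forming bonds have made 17% of their change in bond order at the transition state, on average: by that measure (under 40% early, over 60% late) it is early; where it lies on the way, in per cent of the stretch, is another measure.

Do the two new bonds change together or one after the other? Along the path C3-N7 changes before N4-C5. Taken bond by bond, C3-N7 is half changed at 40% of the stretch of the path in which the bonds change, and N4-C5 is half changed at 68% of that stretch. The path runs in one stage.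

Now look again at C3-N7 and N4-C5: 97% into the stretch of the path in which the bonds change, the electronic energy at B3LYP-D3(BJ)/def2-SVP in the gas phase stands at 53.0 kcal/mol below the complex of the two partners; C3-N7 is 1.37 Å long (bond order 1.25), N4-C5 is 1.50 Å long (1.15). At 97% of that stretch the path is not yet at its end: the energy there lies 26.7 kcal/mol above the minimum at the product end of the path. The step has a -79.7 kcal/mol reaction energy in electronic energy between the minima at the two ends of the path at B3LYP-D3(BJ)/def2-SVP in the gas phase.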